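Let us begin with what the drawing tells us, with no energies on the board yet. We write the trifluoroacetyl member as it reacts: `C[N+:9](C)(C)[N-:5][C:6](=[O:4])[C:1]1(C(=O)C(F)(F)F)CC1>>C[N:9](C)C.O=C(C(F)(F)F)[C:1]1([N:5]=[C:6]=[O:4])CC1`. Its formyl partner, with the same labels, is `C[N+:9](C)(C)[N-:5][C:6](=[O:4])[C:1]1(C=O)CC1`. Both reactants hold a ring of three carbon atoms. C1 is a ring atom, and outside the ring it bears C6 and the group we vary. C6 carries O4 and N5, N5 is bonded to N9, and N9 bears three methyl groups. N5 has a formal minus charge and N9 a formal plus charge.

Three bonds are drawn as changing in this step: C1-N5 forms, C1-C6 breaks and N5-N9 breaks. The one change is the group on C1, a formyl group in one member and a trifluoroacetyl group in the other. Each is bound through its own carbonyl carbon, which bears a hydrogen in the formyl group and a trifluoromethyl group in the other. The change sits directly on an atom where one bond forms and another breaks.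

What does this exchange do to the barrier? Does it shift the balance among the three bonds at the transition state? Does it touch the charges on the reacting atoms? And where does each step end?

For the barrier we need a convention: unless something else is named, an energy here is an electronic energy at ωB97M-V/def2-TZVP on geometries from B3LYP-D3(BJ)/def2-SVP in the gas phase and a barrier is counted from the reactant at its lowest located minimum. From the formyl member to the trifluoroacetyl member the barrier in electronic energy above the reactant at its lowest located minimum at ωB97M-V/def2-TZVP//B3LYP-D3(BJ)/def2-SVP in the gas phase goes up by 1.8 kcal/mol, from 41.3 kcal/mol to 43.1 kcal/mol.

Now we look into each transition state. Charges are IAO charges and bond orders are Wiberg bond orders in the IAO basis, at B3LYP-D3(BJ)/def2-SVP. The varied group stands on C1. The bond to ask about next is C1-N5, the new bond on that atom, and we measure it against N5-N9. N5-N9 is further along than C1-N5 at the transition state of the trifluoroacetyl member, and at the transition state of the formyl member, C1-N5 is less advanced than N5-N9.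

How does C1-C6, the bond that breaks on the same atom, stand against N5-N9? At the transition state of the trifluoroacetyl member, C1-C6 is less advanced than N5-N9, and at the transition state of the formyl member, C1-C6 is less advanced than N5-N9.

Where on the path do these saddle points stand? The transition state is central in both members. And how do the charges and the evenness of the bond changes compare? The two members are about the same in the mean share of their change in bond order that the three forming and breaking bonds have made, the charge on C1, the charge on C6, the charge on N5, the charge on N9 and the synchronicity, all at the transition state.

The step ends with the amine `CN(C)C` beside `O=C=NC1(C(=O)C(F)(F)F)CC1` in one member and beside `O=C=NC1(C=O)CC1` in the other. For these separated products, the reaction energy in electronic energy between the separate, relaxed molecules of the two sides at ωB97M-V/def2-TZVP//B3LYP-D3(BJ)/def2-SVP in the gas phase for the trifluoroacetyl member, -7.1 kcal/mol, is higher than that for the formyl member, -12.3 kcal/mol.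

We finish by setting a second pair of barriers beside the first: the barrier in electronic energy above the reactant at its lowest located minimum at B3LYP-D3(BJ)/def2-SVP in the gas phase for the formyl member, 37.8 kcal/mol, is lower than that for the trifluoroacetyl member, 39.3 kcal/mol.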